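A: Start at the reactant end of the path, with the step as drawn: `COC(=O)C[N+:4]([CH-:2][C:9](C)=[CH2:8])=[CH2:7]>>COC(=O)C[N:4]1[CH:2]=[C:9](C)[CH2:8][CH2:7]1`.

B: Walk me through the atoms on the left-hand side.

A: N4 bears the formal positive charge and is double-bonded to C7, a methylene end. N4 also holds C2, which bears the formal negative charge and one hydrogen. The third group on N4 is a methylene that links it to the ester group. C2 is bonded to C9, and C9 carries a methyl group and a double bond to C8, another methylene end.

B: Trace the chain that has to close.

A: Five atoms run in a row: C7, N4, C2, C9, C8. The two ends of that row are both methylene carbons, so joining them gives a ring.

B: Now the right-hand side.

A: The drawn product has a five-membered ring of N4, C2, C9, C8 and C7, and no atom in it carries a formal charge. The methyl group stands on C9, and the methylene with the ester group stands on N4, outside the ring.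

B: List the bonds that change in the drawing.

A: One bond forms: C7-C8 closes the ring. N4-C7 drops to a single bond, C9-C8 drops to a single bond, and C2-C9 rises to a double bond.

As drawn, from left to right, this step is a 1,5-electrocyclisation of a C-vinyl azomethine ylide.

B: Give me the terms for the energies and the bond orders.

A: What follows is electronic energy at B3LYP-D3(BJ)/def2-SVP in the gas phase, with each barrier counted from the minimum at the reactant end of the path, wherever nothing else is named. Also, by bond order is meant the Wiberg bond order in the IAO basis, by charge the IAO charge.

B: How far apart are C7 and C8 at the opening of the stretch in which the bonds change?

A: On the computed path, at 1% of the stretch of the path in which the bonds change, the electronic energy at B3LYP-D3(BJ)/def2-SVP in the gas phase is 5.5 kcal/mol above the minimum at the reactant end of the path, with C7-C8 at 2.90 Å (bond order 0.20).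

B: Where does the transition state lie?

A: By the calculation, the transition state comes at 37% of the stretch of the path in which the bonds change.

B: How high does it stand?

A: The calculation gives a barrier of 10.0 kcal/mol at B3LYP-D3(BJ)/def2-SVP in the gas phase, in electronic energy, above the minimum at the reactant end of the path. Beside it stands a barrier of 9.5 kcal/mol at ωB97M-V/def2-TZVP//B3LYP-D3(BJ)/def2-SVP in the gas phase, in electronic energy, above the minimum at the reactant end of the path.

B: How far has the bond change come at that saddle point?

A: Judged by how far the bond change has come at the transition state, 31% (under 40% early, over 60% late), the transition state is early; the per cent of the stretch says where it lies on the way, which is another measure.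

B: At what point does C7-C8 reach half of its change?

A: C7-C8 reaches half of its change at 50% of the stretch of the path in which the bonds change. The path has a single stage.

B: And how long is C7-C8 at the close of the stretch?

A: Again from the calculation, at 99% of the stretch of the path in which the bonds change, the electronic energy at B3LYP-D3(BJ)/def2-SVP in the gas phase is 28.2 kcal/mol below the minimum at the reactant end of the path, with C7-C8 at 1.71 Å (bond order 0.96). In the calculation, the path goes on beyond the point at 99% of that stretch: the energy there is still 12.8 kcal/mol above the minimum at the product end of the path. The step comes out with a reaction energy of -41.0 kcal/mol at B3LYP-D3(BJ)/def2-SVP in the gas phase, in electronic energy, between the minima at the two ends of the path.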